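I have two bonds to make in `C1CC1/[CH:3]=[CH:7]/[CH:4]=[CH2:5].C[C:1]([N+](=O)[O-])=[CH2:9]>>C[C@:1]1([N+](=O)[O-])[C@@H:3](C2CC2)[CH:7]=[CH:4][CH2:5][CH2:9]1`: C5-C9 and C3-C1. I read the rest off the drawing. C7-C3 drops to a single bond. C5-C4 drops to a single bond. C9-C1 drops to a single bond. C4-C7 rises to a double bond. C1 carries the methyl and nitro groups, and C3 carries the cyclopropyl ring. Counting around the product, C1, C3, C7, C4, C5 and C9 make a ring of six atoms. The step drawn here, read from left to right, is a Diels-Alder reaction. The transition state I am looking at is endo, with nitro as the reference group.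

Now my questions. How high is this barrier? Is there one number for it at all? What happens to that number when I change the kind of energy, and what happens when I change the method on the same geometries?

I need a convention before I quote anything. Unless something else is named, an energy here is an electronic energy at ωB97M-V/def2-TZVP on geometries from B3LYP-D3(BJ)/def2-SVP in the gas phase and a barrier is counted from the separated molecules. On that footing the calculation gives a 16.1 kcal/mol barrier at ωB97M-V/def2-TZVP//B3LYP-D3(BJ)/def2-SVP in the gas phase, in electronic energy, above the separated molecules.

I walk through the kinds of energy one at a time. Zero-point energy goes on next. That brings me to a 17.9 kcal/mol barrier at ωB97M-V/def2-TZVP//B3LYP-D3(BJ)/def2-SVP in the gas phase, in electronic energy with zero-point energy, above the separated molecules. The enthalpy of activation is the difference in enthalpy between the transition state and the separated reactants. For this step I write down a 17.2 kcal/mol barrier at ωB97M-V/def2-TZVP//B3LYP-D3(BJ)/def2-SVP in the gas phase, in enthalpy, above the separated molecules. Next I note a 31.7 kcal/mol barrier at ωB97M-V/def2-TZVP//B3LYP-D3(BJ)/def2-SVP in the gas phase, in free energy (harmonic, 1 atm), above the separated molecules. I change the treatment of the low modes. Now I have a 32.0 kcal/mol barrier at ωB97M-V/def2-TZVP//B3LYP-D3(BJ)/def2-SVP in the gas phase, in free energy (low modes after Grimme, 1 atm), above the separated molecules. Last, I change the standard state. I record a 29.8 kcal/mol barrier at ωB97M-V/def2-TZVP//B3LYP-D3(BJ)/def2-SVP in the gas phase, in free energy (harmonic, 1 M), above the separated molecules, and beside it a 30.1 kcal/mol barrier at ωB97M-V/def2-TZVP//B3LYP-D3(BJ)/def2-SVP in the gas phase, in free energy (low modes after Grimme, 1 M), above the separated molecules.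

Now the method. I hold the geometries fixed and change nothing else. Level after level on the same structures (the saddle point and the minima on both sides, from B3LYP-D3(BJ)/def2-SVP), the barrier in electronic energy above the separated molecules in the gas phase reads 7.9 kcal/mol at B3LYP-D3(BJ)/def2-SVP, 12.0 kcal/mol at M06-2X/6-311+G(d,p), 6.7 kcal/mol at PBE0-D3(BJ)/def2-SVP, 10.4 kcal/mol at PBE0-D3(BJ)/def2-TZVP and 16.1 kcal/mol at ωB97M-V/def2-TZVP. I take each shift against the geometry's own level, one by one. To begin, in electronic energy in the gas phase, the change from B3LYP-D3(BJ)/def2-SVP to M06-2X/6-311+G(d,p)//B3LYP-D3(BJ)/def2-SVP raises the barrier, counted from the separated molecules, by 4.1 kcal/mol. Next, in electronic energy in the gas phase, the change from B3LYP-D3(BJ)/def2-SVP to PBE0-D3(BJ)/def2-SVP//B3LYP-D3(BJ)/def2-SVP lowers the barrier, counted from the separated molecules, by 1.2 kcal/mol. Then, in electronic energy in the gas phase, the change from B3LYP-D3(BJ)/def2-SVP to PBE0-D3(BJ)/def2-TZVP//B3LYP-D3(BJ)/def2-SVP raises the barrier, counted from the separated molecules, by 2.5 kcal/mol.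

Where does the step lead? The path shows a reaction energy of -37.3 kcal/mol at B3LYP-D3(BJ)/def2-SVP in the gas phase, in electronic energy, between the minima at the two ends of the path. The product stands at a reaction energy of -40.9 kcal/mol at ωB97M-V/def2-TZVP//B3LYP-D3(BJ)/def2-SVP in the gas phase, in electronic energy, between the minima at the two ends of the path.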